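How high is the barrier of the step `CN(C)C(=O)c1ccc[c:7]([N:2]=[N+:5]=[N-:4])[n:8]1>>CN(C)C(=O)c1ccc[c:7]2[n:2][n:5][n:4][n:8]12`, and how does that number depend on the starting point of the count, the level of theory and the medium?

The azide group sits on C7 through N2, and N4 is its terminal nitrogen. C7 is bonded to the ring nitrogen N8, and the other carbon next to N8 bears the dimethylamide group. N8-N4 forms. The product has a five-membered ring of four nitrogens and one carbon, fused to the six-membered ring.

As drawn, from left to right, this step is an azide-tetrazole ring closure.

From the structures one would expect the azide group to bend and N4 to swing in toward the lone pair of N8, at some cost in energy. The forecaster reasoned that the carbonyl of the dimethylamide group would make N8 a weaker attacker and raise the barrier slightly. Without that group the closure should release energy through the new fused ring. The forecaster reasoned that the group would erode that gain without removing it.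

Unless something else is named, an energy here is an electronic energy at ωB97M-V/def2-TZVP on geometries from B3LYP-D3(BJ)/def2-SVP in the gas phase, and a barrier is counted from the reactant at its lowest located minimum. The calculation places the saddle point at a barrier of 20.2 kcal/mol in electronic energy above the reactant at its lowest located minimum at ωB97M-V/def2-TZVP//B3LYP-D3(BJ)/def2-SVP in the gas phase. On the height of this saddle point, the blind forecast of 23.0 kcal/mol for the barrier in electronic energy above the reactant at its lowest located minimum at ωB97M-V/def2-TZVP//B3LYP-D3(BJ)/def2-SVP in the gas phase came out 2.8 kcal/mol too high.

The count can also start elsewhere. From the minimum on the path itself, the climb comes to a barrier of 20.2 kcal/mol in electronic energy above the minimum at the reactant end of the path at ωB97M-V/def2-TZVP//B3LYP-D3(BJ)/def2-SVP in the gas phase.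

Next comes the level of theory. With the geometries kept, on the geometries optimised at B3LYP-D3(BJ)/def2-SVP, the saddle point's and those of the minima on both sides, the barrier in electronic energy above the reactant at its lowest located minimum in the gas phase comes to 21.1 kcal/mol at B3LYP-D3(BJ)/def2-SVP, 23.8 kcal/mol at M06-2X/def2-TZVP, 22.5 kcal/mol at ωB97X-D/def2-SVP, 21.8 kcal/mol at ωB97X-D/def2-TZVP and 20.2 kcal/mol at ωB97M-V/def2-TZVP. Shift by shift, set against B3LYP-D3(BJ)/def2-SVP, M06-2X/def2-TZVP//B3LYP-D3(BJ)/def2-SVP raises the barrier, counted from the reactant at its lowest located minimum, by 2.6 kcal/mol, both in electronic energy in the gas phase. In the same way, set against B3LYP-D3(BJ)/def2-SVP, ωB97X-D/def2-SVP//B3LYP-D3(BJ)/def2-SVP raises the barrier, counted from the reactant at its lowest located minimum, by 1.3 kcal/mol, both in electronic energy in the gas phase. Last of these, set against B3LYP-D3(BJ)/def2-SVP, ωB97X-D/def2-TZVP//B3LYP-D3(BJ)/def2-SVP moves the barrier, counted from the reactant at its lowest located minimum, by 0.7 kcal/mol, which counts as about the same, both in electronic energy in the gas phase.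

The medium comes last, in four continuum settings. In the first, going from the gas phase to a conductor-like polarizable continuum model of acetonitrile at B3LYP-D3(BJ)/def2-SVP, in electronic energy, lowers the barrier, counted from the reactant at its lowest located minimum, by 1.6 kcal/mol. In the second, going from the gas phase to the SMD (solvation model based on density) continuum model of acetonitrile at B3LYP-D3(BJ)/def2-SVP, in electronic energy, lowers the barrier, counted from the reactant at its lowest located minimum, by 2.4 kcal/mol. In the third, going from the gas phase to a conductor-like polarizable continuum model of toluene at B3LYP-D3(BJ)/def2-SVP, in electronic energy, moves the barrier, counted from the reactant at its lowest located minimum, by 0.8 kcal/mol, which counts as about the same. In the fourth, going from the gas phase to the SMD (solvation model based on density) continuum model of toluene at B3LYP-D3(BJ)/def2-SVP, in electronic energy, lowers the barrier, counted from the reactant at its lowest located minimum, by 1.4 kcal/mol.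

The remaining question is where the step leads. The path ends with a -3.2 kcal/mol reaction energy in electronic energy between the minima at the two ends of the path at ωB97M-V/def2-TZVP//B3LYP-D3(BJ)/def2-SVP in the gas phase. The relaxed species give a -3.2 kcal/mol reaction energy in electronic energy between the separate, relaxed molecules of the two sides at ωB97M-V/def2-TZVP//B3LYP-D3(BJ)/def2-SVP in the gas phase. The geometry's own level gives a 2.7 kcal/mol reaction energy in electronic energy between the minima at the two ends of the path at B3LYP-D3(BJ)/def2-SVP in the gas phase. The blind forecast of -2.0 kcal/mol for the reaction energy in electronic energy between the separate, relaxed molecules of the two sides at ωB97M-V/def2-TZVP//B3LYP-D3(BJ)/def2-SVP in the gas phase came out 1.2 kcal/mol too high, which counts as a hit.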